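The question: what barrier, what lengths of the forming bonds and what kind of transition state belong to the step `C=C/[CH:8]=[N+:4](\C)[CH2-:9].CS[C:6]#[C:7]C>>C=C[C@H:8]1[N:4](C)[CH2:9][C:6](SC)=[C:7]1C`? A forecaster could see the structures and the bonds that change, and it could see no number of the calculation. As drawn, from left to right, this step is a 1,3-dipolar cycloaddition of an azomethine ylide to an alkyne. Partner A is `C=C/[CH:8]=[N+:4](/[CH2-:9])C`, which bears N4, C8 and C9, and partner B is `C[C:7]#[C:6]SC`, which bears C6 and C7.

In partner A, C8 bears the vinyl group. N4 carries a methyl group and a formal positive charge, and C9 is a methylene end with a formal negative charge. In partner B, C6 bears the methylthio group and C7 bears a methyl group, with a triple bond between them. Two bonds form, C8-C7 and C9-C6, and C8-N4 drops to a single bond. The drawn product holds a five-membered ring of N4, C8, C7, C6 and C9, with a double bond between C6 and C7.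

The forecaster reasoned that partner A should be a strongly nucleophilic ylide. It judged that partner B should be electron-rich, and that the electronic match would be imperfect. The forecaster reasoned that this match and the cost of bringing two molecules together would both add to the free energy barrier.

For the two lengths, the forecaster reasoned that C9 would be the more nucleophilic end of the ylide. The forecaster expected the vinyl group on C8 to spread out the charge at that end. It thought that the sulfur lone pair would push electron density toward C7, and that C6 would be the carbon more open to nucleophilic attack. C9-C6 was expected to be the shorter forming bond at the transition state, and C8-C7 was expected to be the longer one.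

The forecaster reasoned that the ring closure should be strongly exergonic. It concluded that the transition state should be early, and that both forming bonds should still be long.

Now the calculation. For the energies, energies are given in free energy (low modes after Grimme, 1 atm) at ωB97M-V/def2-TZVP//B3LYP-D3(BJ)/def2-SVP in the gas phase and a barrier is counted from the separated molecules, unless something else is named. The step has a barrier that comes to 13.5 kcal/mol in free energy (low modes after Grimme, 1 atm) above the separated molecules at ωB97M-V/def2-TZVP//B3LYP-D3(BJ)/def2-SVP in the gas phase. The blind forecast of 24.0 kcal/mol for the barrier in free energy (low modes after Grimme, 1 atm) above the separated molecules at ωB97M-V/def2-TZVP//B3LYP-D3(BJ)/def2-SVP in the gas phase came out 10.5 kcal/mol too high. Between the two ends of the step stands a reaction energy that comes to -64.9 kcal/mol in free energy (low modes after Grimme, 1 atm) between the separate, relaxed molecules of the two sides at ωB97M-V/def2-TZVP//B3LYP-D3(BJ)/def2-SVP in the gas phase.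

On the cost of deforming the partners, the electronic distortion energy of partner A at B3LYP-D3(BJ)/def2-SVP in the gas phase, 5.0 kcal/mol, is smaller than that of partner B, 7.7 kcal/mol. Against that stands an electronic interaction energy of -16.2 kcal/mol between the two distorted partners at the transition state at B3LYP-D3(BJ)/def2-SVP in the gas phase. As for the frontier orbitals, the gap from the HOMO of partner A to the LUMO of partner B at B3LYP-D3(BJ)/def2-SVP, 4.3 eV, is smaller than the gap from the HOMO of partner B to the LUMO of partner A at B3LYP-D3(BJ)/def2-SVP, 4.9 eV.

At the methylene end of partner A, the optimised structure has a C9-C6 distance of 2.39 Å at the transition state. The forecast of 2.15 Å for C9-C6 came out 0.24 Å too short. The other forming bond shows a C8-C7 distance of 2.56 Å. The forecast of 2.45 Å for C8-C7 came out 0.11 Å too short, which counts as a hit.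

How far have the bonds come at that point? Here, by bond order is meant the Wiberg bond order in the IAO basis, by charge the IAO charge, at B3LYP-D3(BJ)/def2-SVP. Along the path the bonds change in one stage. The forming bonds appear as C8-C7 with a bond order of 0.18 at the transition state and C9-C6 with a bond order of 0.23. Inside the partners the computed structure has C8-N4 with a bond order of 1.28, C7-C6 with a bond order of 2.48 and N4-C9 with a bond order of 1.34. Between the partners, partner A has given up 0.14 e of charge at the transition state, and partner B has taken up 0.14 e of charge at the transition state. At the transition state, C9-C6 and C8-C7 are about equally far along. The two forming bonds have made 20% of their change in bond order on average at the transition state. The blind forecast that the transition state would be early holds: the transition state is early.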